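In `C/[CH:6]=[N+:3](/C)[O-:8].C[C:5](C)=[N:9]CC#N>>C[C@@H:6]1[N:3](C)[O:8][N:9](CC#N)[C:5]1(C)C`, which bonds have to be made and which broken? You make C6-C5 and O8-N9, while C6-N3 and C5-N9, each drawn double, drop to single bonds. The step drawn here, read from left to right, is a 1,3-dipolar cycloaddition of a nitrone to an imine. This way round is one of two ways in which these two partners could add; calculation alone does not settle which way such partners take in an experiment. What do you have on the left? The nitrone carries a positive formal charge on N3 and a negative one on O8. N3 bears a methyl group, and C6 bears a methyl group and one hydrogen. Its partner is an imine: C5 bears two methyl groups, and N9 bears a cyanomethyl group. What do you find on the right? The formal charges are gone, and a saturated five-membered ring is new. Look at what each reacting atom now bears: C6 is a stereocentre with C5, N3, a methyl group and a hydrogen; C5 has C6, N9 and two methyl groups; O8 sits between N3 and N9; N9 has O8, C5 and the cyanomethyl group. Geometries from B3LYP-D3(BJ)/def2-SVP; on them electronic energies in the gas phase, barriers from the separated molecules. At M06-2X/def2-TZVP this step's barrier is 32.4 kcal/mol, at ωB97M-V/def2-TZVP 30.6 kcal/mol: a move by -1.8 kcal/mol. In its class 65 steps are computed alike, median move -0.7 kcal/mol; the middle eight tenths reach from -1.1 kcal/mol to -0.3 kcal/mol: this step lies under the lower end of that span. For a next step computed alike, put the ωB97M-V/def2-TZVP barrier at the M06-2X/def2-TZVP barrier plus the class's median, allowance 0.4 kcal/mol: of the steps counted, eight of ten or more bear that out. This step's own barriers, 32.4 kcal/mol at M06-2X/def2-TZVP and 30.6 kcal/mol at ωB97M-V/def2-TZVP, differ by 1.8 kcal/mol; adding the median gives 31.7 kcal/mol and leaves 1.1 kcal/mol: outside the allowance. This step does not belong to the 65 steps counted.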